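How high is the barrier of this step, given that one saddle point can be quoted as several numbers?

Start from the drawing: `O=S(=O)(c1ccccc1)[N:4]=[N+:7]=[N-:2].C/[CH:1]=[CH:3]/C=O>>C[C@@H:1]1[N:2]=[N:7][N:4](S(=O)(=O)c2ccccc2)[C@H:3]1C=O`. N4 carries the phenylsulfonyl group, N7 stands in the middle of the azide chain, and N2 is its far end. C1 carries the methyl group. C3 carries the aldehyde group, and the alkene joins C1 to C3.

As drawn, from left to right, this step is a 1,3-dipolar cycloaddition of an azide to an alkene.

Two bonds form, N4-C3 and N2-C1. C3-C1 drops to a single bond, and so does N4-N7. In the transition state the reacting atoms form a ring of five atoms, and the arrangement is s-cis: the carbonyl oxygen on C3 lies on the same side of its bond to C3 as the double bond C3-C1.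

From these structures the forecaster reasoned that the aldehyde group would stabilise developing negative character at C3. It expected the methyl group on C1 to donate electrons. These effects should lower the barrier relative to an unactivated azide and alkene. The forecaster thought the two partners would still be mismatched in their simplest frontier pairing. The forecaster expected the reaction energy to be clearly negative, since two pi bonds would be traded for two new sigma bonds. It thought that losing the conjugation of the aldehyde group with the alkene would temper that gain.

Now a number needs a convention: unless something else is named, an energy here is an electronic energy at ωB97M-V/def2-TZVP on geometries from B3LYP-D3(BJ)/def2-SVP in the gas phase, and a barrier is counted from the separated molecules. For this saddle point the calculation gives a barrier in electronic energy above the separated molecules at ωB97M-V/def2-TZVP//B3LYP-D3(BJ)/def2-SVP in the gas phase that comes to 21.3 kcal/mol. The blind forecast of 22.0 kcal/mol for the barrier in electronic energy above the separated molecules at ωB97M-V/def2-TZVP//B3LYP-D3(BJ)/def2-SVP in the gas phase came out 0.7 kcal/mol too high, which counts as a hit.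

What happens when the geometries stay put and only the method of the energy changes? Side by side, with the saddle point and the minima on both sides kept as optimised at B3LYP-D3(BJ)/def2-SVP, the barrier in electronic energy above the separated molecules in the gas phase comes to 13.3 kcal/mol at B3LYP-D3(BJ)/def2-SVP, 21.6 kcal/mol at B3LYP/6-31G(d), 19.1 kcal/mol at M06-2X/6-311+G(d,p), 24.0 kcal/mol at ωB97X-D/def2-TZVP and 21.3 kcal/mol at ωB97M-V/def2-TZVP. Each shift can be read against the level of the geometries. For the smaller basis set named here, going from B3LYP-D3(BJ)/def2-SVP to B3LYP/6-31G(d)//B3LYP-D3(BJ)/def2-SVP, in electronic energy in the gas phase, raises the barrier, counted from the separated molecules, by 8.3 kcal/mol (this shift includes the effect of dropping the dispersion correction). In the same way, going from B3LYP-D3(BJ)/def2-SVP to M06-2X/6-311+G(d,p)//B3LYP-D3(BJ)/def2-SVP, in electronic energy in the gas phase, raises the barrier, counted from the separated molecules, by 5.8 kcal/mol. Likewise, going from B3LYP-D3(BJ)/def2-SVP to ωB97X-D/def2-TZVP//B3LYP-D3(BJ)/def2-SVP, in electronic energy in the gas phase, raises the barrier, counted from the separated molecules, by 10.7 kcal/mol.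

Where does the step lead?

The step shows a reaction energy of -20.7 kcal/mol in electronic energy between the minima at the two ends of the path at ωB97M-V/def2-TZVP//B3LYP-D3(BJ)/def2-SVP in the gas phase. It also has a reaction energy of -14.9 kcal/mol in electronic energy between the minima at the two ends of the path at B3LYP-D3(BJ)/def2-SVP in the gas phase. The two sides show a reaction energy of -24.0 kcal/mol in electronic energy between the separate, relaxed molecules of the two sides at ωB97M-V/def2-TZVP//B3LYP-D3(BJ)/def2-SVP in the gas phase. The blind forecast of -21.0 kcal/mol for the reaction energy in electronic energy between the separate, relaxed molecules of the two sides at ωB97M-V/def2-TZVP//B3LYP-D3(BJ)/def2-SVP in the gas phase came out 3.0 kcal/mol too high.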